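How much does the barrier of this step depend on the calculation behind it, and what do I allow for on a next step of its kind?

Start with the groups on the reacting atoms in the step as drawn: `CC/[CH:2]=[CH:7]/[CH2:3][B:8]1OCCO1>>CC[C@H:2]([CH:7]=[CH2:3])[B:8]1OCCO1`.

As drawn, from left to right, this step is a 1,3-borotropic shift of an allylboron compound.

Take the reactant, `CC/[CH:2]=[CH:7]/[CH2:3][B:8]1OCCO1`, atom by atom. C3 is a methylene carbon with two hydrogens, and its other two neighbours are boron B8 and C7. C7 bears one hydrogen and is double-bonded to C2. C2 bears one hydrogen and an ethyl group, and across the double bond that ethyl group stands trans to C3 as drawn. Boron B8 has three bonds: one to C3 and one to each of two oxygen atoms. A two-carbon bridge joins those oxygens, so boron belongs to a five-membered ring of one boron, two oxygens and two carbons. That ring stays as it is from left to right, and the ethyl group stays on C2.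

Now the changes, which lie among B8, C2, C7 and C3. B8-C2 forms and B8-C3 breaks, so boron passes from one end of the three-carbon unit to the other. In the same step, C3-C7 rises to a double bond and C7-C2 drops to a single bond. Every hydrogen stays on its carbon, so the two molecules are isomers. What is new in the product, `CC[C@H:2]([CH:7]=[CH2:3])[B:8]1OCCO1`, is a vinyl group, with C3 as its methylene end, and a stereocentre at C2, which now bears hydrogen, the ethyl group, boron B8 and C7.

The geometries come from B3LYP-D3(BJ)/def2-SVP; the barriers, electronic energies in the gas phase, count from the reactant at its lowest located minimum.

42.3 kcal/mol at B3LYP-D3(BJ)/def2-SVP, 41.1 kcal/mol at ωB97M-V/def2-TZVP: this step's barrier moves by -1.2 kcal/mol between the two.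

Over 131 steps of the class, computed alike, that change has a median of -1.6 kcal/mol; its middle eight tenths run from -2.9 kcal/mol to -0.5 kcal/mol: this step lies inside that span.

A next step of this class computed alike: its barrier at B3LYP-D3(BJ)/def2-SVP plus the class's median, give or take 1.3 kcal/mol, is what to expect at ωB97M-V/def2-TZVP: it held in eight of ten or more of these steps.

On this step itself 42.3 kcal/mol with the median added gives 40.7 kcal/mol, 0.4 kcal/mol from the 41.1 kcal/mol at ωB97M-V/def2-TZVP: within that allowance; with nothing added the two barriers lie 1.2 kcal/mol apart; this step is itself among the 131 steps counted.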